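In `COCC[C:2]1(CCOC)[N:6]=[N:8][CH2:5][S:9]1>>COCC[C-:2](CCOC)[S+:9]=[CH2:5].[N:6]#[N:8]`, the bonds that have to break are C5-N8 and N6-C2. The step drawn here, read from left to right, is a loss of dinitrogen from a 2,5-dihydro-1,3,4-thiadiazole to a reactive thiocarbonyl ylide, which goes on to a thiirane in the Barton-Kellogg olefination. No pair of atoms on the product side is newly joined: the remaining changes lie in bonds already present. The reactant `COCC[C:2]1(CCOC)[N:6]=[N:8][CH2:5][S:9]1` is a five-membered ring of two carbons, two nitrogens and one sulfur. In it, C2 is bonded to N6 and S9 and carries two methoxyethyl chains, each a pair of methylene units ending in a methoxy group. C5 is a methylene carbon lying between N8 and S9, and N6 and N8 share a double bond. On the product side stand two separate molecules. One is the open-chain `[CH2:5]=[S+:9][C-:2](CCOC)CCOC`, in which S9 links C2 and C5. There, C5-S9 rises to a double bond, and S9 bears a formal positive charge. C2, bonded to S9 and to the two chains, has three bonds and no hydrogen, and it bears a formal negative charge. The two charges sit on neighbouring atoms, and the molecule carries no net charge. The other molecule is dinitrogen, `[N:6]#[N:8]`, made of N6 and N8 alone, and N8-N6 rises to a triple bond.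

The energies are electronic, in the gas phase; by reaction energy is meant the difference between the separate, relaxed molecules of the two sides; the two levels differ in how the energy is computed, not in the structures: the geometries are those of B3LYP-D3(BJ)/def2-SVP. This step's reaction energy is 4.6 kcal/mol at M06-2X/def2-TZVP and 6.9 kcal/mol at ωB97M-V/def2-TZVP: a shift of +2.3 kcal/mol. In this class, with 36 steps counted, the shift has its median at +3.4 kcal/mol; +2.2 kcal/mol to +4.1 kcal/mol holds eight of ten; this step is among those counted and lies inside that span. Given a further step of the class, its reaction energy at M06-2X/def2-TZVP plus 3.4 kcal/mol stands for the one at ωB97M-V/def2-TZVP, usually to within 1.2 kcal/mol, as far as that span reaches from the median; the margin tells how well the one level can stand in for the other in this class, not how accurate either is. On this step: 4.6 kcal/mol plus 3.4 kcal/mol gives 8.0 kcal/mol, where ωB97M-V/def2-TZVP gives 6.9 kcal/mol; the difference, 1.1 kcal/mol, is inside the margin; without the median shift the two values lie 2.3 kcal/mol apart.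

How often such an estimate holds was counted on some computed cases of the class; for further cases it may hold less often.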